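Follow the silyl group along the reaction path of the step below, and state where the transition state lies and how high the barrier stands.

In the reactant `c1cc(/[CH:5]=[CH:4]/[CH2:1][SiH3:8])co1`, the silyl group Si8 sits on the methylene carbon C1, which carries two hydrogens. C1 is bonded to C4, and C4 is joined by a double bond to C5. C4 and C5 carry one hydrogen each, and C5 also bears the furan ring, attached through a ring carbon that stands one atom away from the ring oxygen. The ring has five atoms, one of them oxygen, and it is drawn alike on both sides.

In the product `c1cc([C@@H:5]([SiH3:8])[CH:4]=[CH2:1])co1`, Si8 sits on C5, which now has four different groups: Si8, its hydrogen, C4 and the furan ring. C4 and C1 make up a terminal alkene, with C1 as a methylene end. Si8 carries three hydrogens on both sides.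

Comparing the two drawings, Si8-C5 forms and Si8-C1 breaks. C1-C4 rises to a double bond, and C4-C5 drops to a single bond. The three carbons C1, C4 and C5 are the chain along which Si8 changes its carbon partner.

The step drawn here, read from left to right, is a 1,3-silyl shift of an allylsilane.

To follow this path in numbers, energies are given in electronic energy at B3LYP-D3(BJ)/def2-SVP in the gas phase, unless something else is named, and a barrier is counted from the minimum at the reactant end of the path. For the bonds, by bond order is meant the Wiberg bond order in the IAO basis, by charge the IAO charge. The path runs in one stage.

The atoms to watch are Si8, C1 and C5: 3% into the stretch of the path in which the bonds change, the electronic energy at B3LYP-D3(BJ)/def2-SVP in the gas phase stands at 20.8 kcal/mol above the minimum at the reactant end of the path; Si8-C5 is 2.74 Å long (bond order 0.04), Si8-C1 is 1.94 Å long (0.82).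

Where on the stretch does the transition state lie?

The transition state lies at 52% of the stretch of the path in which the bonds change.

How far have the forming and the breaking bond got at that point?

The two forming and breaking bonds have made 53% of their change in bond order at the transition state, on average: by that measure (under 40% early, over 60% late) it is central; where it lies on the way, in per cent of the stretch, is another measure.

How high does the path climb to reach the transition state?

The calculation gives a 48.7 kcal/mol barrier in electronic energy above the minimum at the reactant end of the path at B3LYP-D3(BJ)/def2-SVP in the gas phase. Beside it stands a 47.6 kcal/mol barrier in electronic energy above the minimum at the reactant end of the path at ωB97M-V/def2-TZVP//B3LYP-D3(BJ)/def2-SVP in the gas phase.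

Once more the atoms to watch are Si8, C5 and C1: 98% into the stretch of the path in which the bonds change, the electronic energy at B3LYP-D3(BJ)/def2-SVP in the gas phase stands at 22.1 kcal/mol above the minimum at the reactant end of the path; Si8-C5 is 1.97 Å long (bond order 0.79), Si8-C1 is 2.82 Å long (0.04).

The point at 98% of that stretch is not the path's end: its energy stands 16.6 kcal/mol above the minimum at the product end of the path. The step has a reaction energy in electronic energy between the minima at the two ends of the path at B3LYP-D3(BJ)/def2-SVP in the gas phase that comes to 5.5 kcal/mol.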